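Start with the groups that sit on and next to the reacting atoms in the drawing: `FC(F)[C:3]([CH:7]=[C:10]=[O:9])=[O:5].C[C:1]#[CH:6]>>C[c:1]1[o:5][c:3](C(F)F)[cH:7][c:10](=[O:9])[cH:6]1`. The step drawn here, read from left to right, is a [4+2] cycloaddition of an alpha-oxoketene with an alkyne to a 4H-pyran-4-one.

The first partner is `[O:9]=[C:10]=[CH:7][C:3](=[O:5])C(F)F`. Its C3 is a ketone carbon: it carries O5 through a double bond, and its two single bonds go to a difluoromethyl group and to C7. That group has two fluorines and one hydrogen on its carbon, stands right beside the reacting atoms, and changes none of its own bonds. C7 bears one hydrogen and is double-bonded to C10, and C10 is double-bonded to O9, so C7, C10 and O9 are the ketene unit, drawn as two double bonds in a row.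

The second partner is propyne, `[CH:6]#[C:1]C`. C1 and C6 share the triple bond. C1 bears a methyl group and C6 bears one hydrogen.

Read along the first partner, O5, C3, C7 and C10 are a chain of four atoms, with O5 and C10 at its ends. The alkyne offers two atoms, C1 and C6, so the two ends of the chain can each reach one alkyne carbon and a ring closes. Two bonds form. O5-C1 joins the ketone oxygen to the methyl-bearing carbon, and C10-C6 joins the ketene carbon to the hydrogen-bearing carbon.

Three bonds of the chain change as drawn. O5-C3 drops to a single bond, C3-C7 rises to a double bond, and C7-C10 drops to a single bond. In the alkyne, C1-C6 drops to a double bond.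

New in `C[c:1]1[cH:6][c:10](=[O:9])[cH:7][c:3](C(F)F)[o:5]1` is a six-membered ring with O5 as its one oxygen. In it C1 bears the methyl group, C3 the difluoromethyl group, C10 the ketone oxygen O9, and C6 and C7 one hydrogen each.

Counted from the separated molecules; in this class two molecules meet at the saddle point; all at B3LYP-D3(BJ)/def2-SVP, geometries and harmonic frequencies too, as ideal gases at 298.15 K and 1 atm each. From electronic to Gibbs free energy a barrier adds three changes: zero-point energy, thermal enthalpy, and entropy times minus the temperature. The barrier goes from 11.3 kcal/mol in electronic energy to 23.4 kcal/mol in free energy: by +12.1 kcal/mol. By itself the entropy term is +11.7 kcal/mol: two molecules that moved freely are one unit at the saddle point, and that motion is now vibration. In the 239 reactions counted for this class the median correction is +12.7 kcal/mol, four in five from +11.4 kcal/mol to +13.9 kcal/mol; here it lies inside that range. A margin of 1.3 kcal/mol around the electronic barrier plus 12.7 kcal/mol took in at least four in five of these reactions: keep it for a further reaction. 11.3 kcal/mol plus 12.7 kcal/mol makes 24.0 kcal/mol; computed: 23.4 kcal/mol; the gap, 0.6 kcal/mol, lies inside the margin. This step's electronic barrier is better taken from ωB97M-V/def2-TZVP, which on the same geometries gives 18.5 kcal/mol.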